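`CC[C:6](CC)=[CH:9][CH2:1][N:7]=[N+:2]=[N-:3]`

Two ethyl groups sit on C6, one end of the carbon-carbon double bond, while C9, the other end, carries one hydrogen and is joined to C1, a methylene group that bears the azide chain through N7: `CC[C:6](CC)=[CH:9][CH2:1][N:7]=[N+:2]=[N-:3]>>CC[C:6](CC)([CH:9]=[CH2:1])[N:3]=[N+:2]=[N-:7]`. As drawn, from left to right, this step is a [3,3]-sigmatropic shift of an allylic azide (Winstein rearrangement). Read off the drawing, N3, the terminal nitrogen of the chain, forms a new bond to C6, and N7-C1 breaks. C9-C6 drops to a single bond and C1-C9 rises to a double bond. In the product C6 holds the two ethyl groups, a vinyl group and the azide chain through N3. Throughout this account, charges are IAO charges and bond orders are Wiberg bond orders in the IAO basis, at B3LYP-D3(BJ)/def2-SVP.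

The drawing leaves several matters open. How long are the two reacting bonds at the transition state? Does one of them change before the other, and does the path run in one stage or in two? Where between reactant and product does the transition state lie? Which way does charge move between the two atoms of the new bond? How high is the barrier, and where does the step end?

The optimised saddle point has a single imaginary frequency of 288i cm-1 and 2.20 Å for N3-C6 and 2.14 Å for N7-C1 at the transition state. For comparison, the path starts with an N7-C1 distance of 1.49 Å at the reactant end of the path and ends with an N3-C6 distance of 1.51 Å at the product end of the path. In the motion across the saddle point, of the stretching of the two forming and breaking bonds in the imaginary mode, N7-C1 makes up 60%. In terms of bond order, N3-C6 has made 32% of its change in bond order at the transition state, and N7-C1 has made 64% of its change in bond order. As for the sequence, along the path N7-C1 changes before N3-C6, and along the path the bonds change in one stage. On average the two forming and breaking bonds stand at 48% of their change in bond order at the transition state, and the transition state is central.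

At the terminal nitrogen, the path begins with N3 with a charge of -0.21 e at the reactant end of the path and reaches N3 with a charge of -0.33 e at the transition state. At the carbon partner of the new bond, the path begins with C6 with a charge of 0.04 e at the reactant end of the path and reaches C6 with a charge of 0.14 e at the transition state.

For the energies, barriers are counted from the reactant at its lowest located minimum; unless something else is named they are given in electronic energy, in the gas phase, at ωB97M-V/def2-TZVP//B3LYP-D3(BJ)/def2-SVP. The calculation gives a 25.0 kcal/mol barrier in electronic energy above the reactant at its lowest located minimum at ωB97M-V/def2-TZVP//B3LYP-D3(BJ)/def2-SVP in the gas phase. The step ends with a reaction energy in electronic energy between the separate, relaxed molecules of the two sides at ωB97M-V/def2-TZVP//B3LYP-D3(BJ)/def2-SVP in the gas phase that comes to -1.7 kcal/mol.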